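How high is the barrier of this step, `Cl[C:9]#[N+:6][O-:1].CO[C:2]1=[CH:3]CCC1=O>>CO[C@@:2]12C(=O)CC[C@@H:3]1[C:9](Cl)=[N:6][O:1]2`, and how far does it differ from one calculation to the next?

The ring in which the bonds change has five atoms at the saddle point: O1, N6, C9, C3 and C2, in that order round the ring. Three of them come from `Cl[C:9]#[N+:6][O-:1]`, a nitrile oxide: C9 carries the chlorine and is triple-bonded to N6, N6 bears a formal plus charge, and O1, at the other end, bears a formal minus charge. The other two come from `CO[C:2]1=[CH:3]CCC1=O`, a cyclopentenone: C2 carries the methoxy group and stands next to the ketone carbon, C3 carries one hydrogen and stands next to a ring methylene, and C2 and C3 share a double bond.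

The nitrile oxide has two ends, C9 and O1, and the alkene has two carbons, so there are two ways to join them. Which end meets which carbon? The product as drawn, `CO[C@@:2]12C(=O)CC[C@@H:3]1[C:9](Cl)=[N:6][O:1]2`, settles that: O1 stands on C2 and C9 stands on C3. C2 now carries the methoxy group, O1, the ketone carbon and C3, and C3 carries its hydrogen, a methylene, C2 and C9.

Two bonds form and none breaks: C9-C3 and O1-C2 are the new bonds, made in the same step. C3-C2 drops to a single bond. C9-N6 drops to a double bond, and the formal charges on N6 and O1 are gone. The chlorine, the methoxy group and the ketone stand outside the bond changes. The product therefore holds a new five-membered ring, fused to the carbocycle along C2-C3.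

What remains is the height of the pass on the way to that product.

No structure was relaxed in a solvent: each number there rests on single points at the gas-phase geometries and is set against the gas phase; energies are electronic, at B3LYP-D3(BJ)/def2-SVP, the barrier counted from the complex of the two partners; 0.5 kcal/mol or less counts as about the same.

The calculation gives this step a barrier of 6.1 kcal/mol in the gas phase.

The conductor-like model raises the barrier by 1.2 kcal/mol in acetonitrile and raises it by 0.6 kcal/mol in toluene.

SMD raises the barrier by 0.7 kcal/mol in acetonitrile and raises it by 0.4 kcal/mol in toluene: the second counts as about the same as in the gas phase.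

The conductor-like model and SMD lie within 0.5 kcal/mol of each other in the barrier, for each solvent.

By charge is meant the IAO charge.

The labelled atoms are C9, N6 and O1 of the nitrile oxide and C2 and C3 of the cyclopentenone, and at them C9-C3 and O1-C2 form, C9-N6 drops to a double bond and C3-C2 drops to a single bond.

At the transition state the labelled atoms bear 0.13 e less charge, signs aside, than at the reactant end of the path.

Of every 100 steps computed alike whose labelled atoms bear over 0.10 e less charge, signs aside, at the transition state, acetonitrile in the conductor-like model lowers the barrier in 31, leaves it about the same in 36 and raises it in 33: this step is one of the 33 with the higher barrier; in SMD acetonitrile raises this step's barrier.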